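`COCC[CH:2]=[O+:8][BH3-:1]`

Look at the left-hand side with me before anything else. Boron, B1, carries three hydrogens, one of them named H1, and it sits on the carbonyl oxygen O8. Boron bears a negative formal charge and oxygen a positive one. O8 is double-bonded to C2, and C2 carries one hydrogen and a two-carbon chain that ends in a methoxy group. Here is the step as drawn: `COCC[CH:2]=[O+:8][BH3-:1]>>COCC[CH2:2][O:8][BH2:1]`.

As drawn, from left to right, this step is a hydride shift from boron to carbon in the Lewis adduct of a borane and a carbonyl compound.

What has to change? H1 moves from boron to carbon: B1-H1 breaks and H1-C2 forms. C2-O8 drops to a single bond, and on the right-hand side both formal charges are gone. Now, how high is the barrier for this shift? And when you quote "the barrier", which number do you mean? Does it move with the kind of energy? Does it move with the level of theory?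

You need one convention before any number: energies are given in electronic energy at ωB97M-V/def2-TZVP//B3LYP-D3(BJ)/def2-SVP in the gas phase, unless something else is named, and a barrier is counted from the reactant at its lowest located minimum. On that footing, the calculation gives a 13.5 kcal/mol barrier in electronic energy above the reactant at its lowest located minimum at ωB97M-V/def2-TZVP//B3LYP-D3(BJ)/def2-SVP in the gas phase.

Now walk through the kinds of energy. Add zero-point energy, and you have a 12.7 kcal/mol barrier in electronic energy with zero-point energy above the reactant at its lowest located minimum at ωB97M-V/def2-TZVP//B3LYP-D3(BJ)/def2-SVP in the gas phase. For enthalpy, you read a 12.4 kcal/mol barrier in enthalpy above the reactant at its lowest located minimum at ωB97M-V/def2-TZVP//B3LYP-D3(BJ)/def2-SVP in the gas phase. And at the geometry's own level? Going from electronic energy to enthalpy at B3LYP-D3(BJ)/def2-SVP in the gas phase lowers the barrier, counted from the reactant at its lowest located minimum, by 1.1 kcal/mol.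

Free energy comes next, and the harmonic treatment gives a 12.8 kcal/mol barrier in free energy (harmonic, 1 atm) above the reactant at its lowest located minimum at ωB97M-V/def2-TZVP//B3LYP-D3(BJ)/def2-SVP in the gas phase. Treat the low modes separately, and you find a 13.0 kcal/mol barrier in free energy (low modes after Grimme, 1 atm) above the reactant at its lowest located minimum at ωB97M-V/def2-TZVP//B3LYP-D3(BJ)/def2-SVP in the gas phase.

The standard state of a free energy names the reference pressure of a gas or the reference concentration of a dissolved species at which that free energy is quoted. Change that reference, and the harmonic treatment brings you to a 12.8 kcal/mol barrier in free energy (harmonic, 1 M) above the reactant at its lowest located minimum at ωB97M-V/def2-TZVP//B3LYP-D3(BJ)/def2-SVP in the gas phase. With the same reference, the low-mode treatment leaves you with a 13.0 kcal/mol barrier in free energy (low modes after Grimme, 1 M) above the reactant at its lowest located minimum at ωB97M-V/def2-TZVP//B3LYP-D3(BJ)/def2-SVP in the gas phase.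

Now keep the geometries and swap the level. What does each one give? The barrier in electronic energy above the reactant at its lowest located minimum in the gas phase, always with the saddle point and the minima on both sides as optimised at B3LYP-D3(BJ)/def2-SVP, comes to 15.1 kcal/mol at B3LYP-D3(BJ)/def2-SVP, 13.5 kcal/mol at M06-2X/6-311+G(d,p), 14.4 kcal/mol at M06-2X/6-31G(d), 13.2 kcal/mol at PBE0-D3(BJ)/def2-TZVP and 13.5 kcal/mol at ωB97M-V/def2-TZVP. Take the shifts one at a time. To start, set against B3LYP-D3(BJ)/def2-SVP, M06-2X/6-311+G(d,p)//B3LYP-D3(BJ)/def2-SVP lowers the barrier, counted from the reactant at its lowest located minimum, by 1.6 kcal/mol, both in electronic energy in the gas phase. Next, set against B3LYP-D3(BJ)/def2-SVP, M06-2X/6-31G(d)//B3LYP-D3(BJ)/def2-SVP moves the barrier, counted from the reactant at its lowest located minimum, by 0.7 kcal/mol, which counts as about the same, both in electronic energy in the gas phase. And for the third, set against B3LYP-D3(BJ)/def2-SVP, PBE0-D3(BJ)/def2-TZVP//B3LYP-D3(BJ)/def2-SVP lowers the barrier, counted from the reactant at its lowest located minimum, by 1.9 kcal/mol, both in electronic energy in the gas phase.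

Where does the step lead? You find a reaction energy in electronic energy between the minima at the two ends of the path at B3LYP-D3(BJ)/def2-SVP in the gas phase that comes to -37.7 kcal/mol. The path shows a reaction energy in electronic energy between the minima at the two ends of the path at ωB97M-V/def2-TZVP//B3LYP-D3(BJ)/def2-SVP in the gas phase that comes to -38.0 kcal/mol.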